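`C1CC1[C:9]#[N+:3][O-:2].COB(OC)[C:5]#[CH:7]>>COB(OC)[c:5]1[o:2][n:3][c:9](C2CC2)[cH:7]1`

`C1CC1[C:9]#[N+:3][O-:2].CO[C:5]#[CH:7]>>CO[c:5]1[o:2][n:3][c:9](C2CC2)[cH:7]1`

Taken from left to right as drawn, the one reaction is a 1,3-dipolar cycloaddition of a nitrile oxide to an alkyne and so is the other.

The dimethoxyboryl member and the methoxy member have the same nitrile oxide on the left-hand side: a cyclopropyl ring on C9, with C9 triple-bonded to N3 and N3 bonded to O2, N3 carrying the positive charge and O2 the negative one. Its partner on that side, in each member, is an alkyne whose C5 and C7 are joined by a triple bond, with a hydrogen on C7. The right-hand side of each member is one molecule, a five-membered ring of O2, N3, C9, C7 and C5, and the formal charges are gone. Two bonds are new there: C9-C7 and O2-C5. Neither member has a pair of labelled atoms that comes apart: C9-N3 and C7-C5 stand in the ring, each without its triple bond. The one group that is changed is the group on C5. In the dimethoxyboryl member it is a boron bearing two methoxy groups, bonded to C5 through boron; in the methoxy member it is a methoxy group, bonded to C5 through its oxygen. On the left-hand side that group sits on the alkyne carbon C5, and on the right-hand side it sits on the ring carbon C5, which carries the new bond to O2: directly on an atom whose bonds change.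

The level B3LYP-D3(BJ)/def2-SVP and the gas phase are common to the four reaction energies; two reaction energies within 1.0 kcal/mol of each other are too close to call; otherwise the more negative one is named as the lower; structures are not part of the comparison: reactants and products are those of B3LYP-D3(BJ)/def2-SVP, and so are the harmonic frequencies; a reaction energy is, for both members, the difference between the separate, relaxed molecules of the two sides, left-hand side subtracted from right-hand side; a molecule's zero-point-corrected energy takes in, beside the electronic energy, the energy that its harmonic vibrations keep at absolute zero.

The dimethoxyboryl member has a reaction energy of -79.2 kcal/mol in electronic energy, the methoxy member one of -91.3 kcal/mol: the methoxy member is lower in reaction energy by 12.1 kcal/mol.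

Taken in the zero-point-corrected energy, the reaction energy is -74.5 kcal/mol in the dimethoxyboryl member's case and -86.4 kcal/mol in the methoxy member's, so that the methoxy member lies 11.9 kcal/mol lower.

The methoxy member's reaction energy less the dimethoxyboryl member's equals the energy of an exchange on paper, in which the methoxy member's reaction runs forwards and the dimethoxyboryl member's backwards.

As the kind of energy changes, the dimethoxyboryl member's reaction energy shifts by +4.7 kcal/mol, the methoxy member's by +4.9 kcal/mol; the difference reads -12.1 kcal/mol in electronic energy and -11.9 kcal/mol in the zero-point-corrected energy and so changes by 0.2 kcal/mol.

The count for this class covers 101 pairs built from 82 reactions: the median sizes are 5.0 kcal/mol for the shift of a reaction energy and 0.2 kcal/mol for the change of a difference; in eight pairs out of ten the change stays at 0.4 kcal/mol or less; for the 61 pairs that can be ranked in electronic energy, the ranking in the zero-point-corrected energy is the same in 58, reversed in none and too close to call in 3; that count includes this pair.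

If a further pair from the class is to be judged, take the difference as it stands in electronic energy and use that value in the zero-point-corrected energy: eight pairs out of ten stay within 0.4 kcal/mol; in 58 of the 61 ranked pairs the lower member stays the same; for a single reaction energy the median shift is 5.0 kcal/mol, two times the difference's 0.2 kcal/mol or more; the counts compare one setting with the other and give no verdict on the harmonic treatment.

This pair's own difference changes by 0.2 kcal/mol between the two settings, within the rule's 0.4 kcal/mol; the methoxy member stays the lower member, in electronic energy and in the zero-point-corrected energy.

How often such an estimate holds was counted on some computed cases of the class; for further cases it may hold less often.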